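Take the reaction as drawn, `O=[c:7]1[o:8][c:3](-c2ccc(-c3cccnc3)o2)[n:6][s:1]1>>O=[C:7]=[O:8].c1cncc(-c2ccc([C:3]#[N+:6][S-:1])o2)c1`, and ask what sits on the reacting atoms. C3 carries a furan ring, and C7 carries an oxygen outside the ring, drawn as a carbonyl group. As drawn, from left to right, this step is a loss of carbon dioxide from a 1,3,4-oxathiazol-2-one to a nitrile sulfide.

What is the reactant, then? It is a five-membered ring of C7, O8, C3, N6 and S1, going round the ring, with S1 bonded back to C7. What does each of these atoms touch? C7 stands between O8 and S1 and bears the carbonyl oxygen. O8 links C7 to C3. C3 stands between O8 and N6, and its third neighbour is the furan carbon next to the furan oxygen. N6 links C3 to S1. S1 has N6 and C7 as its two neighbours.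

What lies beyond C3? The furan carries a second ring at its other carbon next to the furan oxygen: a pyridine ring, joined through a carbon that has one carbon between it and the pyridine nitrogen. No bond of either ring changes in this step.

Which bonds do change? Two bonds break, C3-O8 and S1-C7, and these two cut the five-membered ring into two fragments. No bond forms. The fragment of C7 and O8 keeps the carbonyl oxygen and leaves as carbon dioxide, `O=[C:7]=[O:8]`: C7 now bears two double bonds to oxygen, one of them to O8, so C7-O8 rises to a double bond. The other fragment is `[S-:1][N+:6]#[C:3]c1ccc(-c2cccnc2)o1`: C3, still on the furan, now bears a triple bond to N6, N6 carries a formal positive charge, and S1, bonded to N6 alone, carries a formal negative charge.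

The geometries come from B3LYP-D3(BJ)/def2-SVP; the barriers, electronic energies in the gas phase, count from the reactant at its lowest located minimum. 35.3 kcal/mol at B3LYP-D3(BJ)/def2-SVP, 35.1 kcal/mol at B3LYP-D3(BJ)/def2-TZVP: this step's barrier moves by -0.2 kcal/mol between the two. Among the 170 steps of its class computed alike the median move is -0.6 kcal/mol; between -1.0 kcal/mol and -0.3 kcal/mol lie eight of ten: this step lies over the upper end of that span. The barrier at B3LYP-D3(BJ)/def2-SVP with the class's median added came within 0.4 kcal/mol of the barrier at B3LYP-D3(BJ)/def2-TZVP in eight of ten or more of these steps: allow for as much on a next step of the class. For this step the sum is 34.7 kcal/mol and the barrier at B3LYP-D3(BJ)/def2-TZVP 35.1 kcal/mol: 0.4 kcal/mol apart, within the allowance; that allowance is the span's longer side: a step can lie beyond the nearer end of the span and within the allowance; with nothing added the two barriers lie 0.2 kcal/mol apart; this step is one of the 170 steps counted. This step's barrier is better taken from ωB97M-V/def2-TZVP, which on the same geometries gives 43.7 kcal/mol.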